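`COC(=O)OC[C:9](C)=[O+:8][BH3-:6]`

H6-C9 to make, B6-H6 to break: those are the two bonds to keep my eye on in `COC(=O)OC[C:9](C)=[O+:8][BH3-:6]>>COC(=O)OC[C@H:9](C)[O:8][BH2:6]`. The step drawn here, read from left to right, is a hydride shift from boron to carbon in the Lewis adduct of a borane and a carbonyl compound.

Left side, atom by atom. B6 carries three hydrogens, H6 among them, and its fourth bond goes to O8. O8 is a carbonyl oxygen, drawn with a double bond to C9. The formal charges as drawn are plus on O8 and minus on B6. C9 has three neighbours: O8, a methyl group and a methylene group. That methylene carbon is bonded to an oxygen, and this oxygen leads on to the carbon of a carbonate group, whose far end is a methoxy group. So the carbonyl carbon stands between a plain methyl group and a carbon that bears the whole carbonate chain. No hydrogen is on C9 at this stage.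

Right side. H6-C9 forms and B6-H6 breaks, so H6 has gone from one end of the chain of B6, O8 and C9 to the other end. C9-O8 drops to a single bond. C9 now has four different neighbours: the former H6, O8, the methyl group and the methylene group. The product is drawn with one defined configuration at that carbon. B6 keeps its two other hydrogens and stays attached to O8, which now stands singly bonded between C9 and boron. Neither O8 nor B6 is drawn with a formal charge any more, and the product as a whole is drawn neutral.

Bookkeeping for later: one bond forms, one breaks, and every other connection stays as drawn. The methyl group on C9 is untouched. So is the methylene group, and the carbonate group keeps its own carbonyl, its two singly bonded oxygens and its methoxy end on both sides of the arrow. All the drawn change is confined to B6, H6, O8 and C9.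

At B3LYP-D3(BJ)/def2-SVP in the gas phase: electronic energies, counted from the minimum at the reactant end of the path; a bond's progress is the share made of its change in Wiberg bond order between the path's two ends.

This step's barrier is 14.0 kcal/mol and its reaction energy -35.8 kcal/mol.

The saddle point in numbers: H6-C9 2.12 Å (bond order 0.04) and B6-H6 1.23 Å (bond order 0.90).

The 85 steps of its class, computed alike, have a median of 10% for how far the two forming and breaking bonds have come at the saddle point, and eight of ten lie between 4% and 14%; here it is 5% on the mean: this step lies at the lower edge of that span, within a point of its end.

Up to a reaction energy of -37.5 kcal/mol, their median, these steps make up the more downhill half, with saddle points at a median of 12%; the other half at 10%: 2 points apart, the more downhill half the further along, but step by step the tie is weak (a correlation of -0.16 between reaction energy and progress; short of -0.50): in this class the two halves do not part clearly; this step is of the less downhill half.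

Its class beside two others computed alike, in the order of their median reaction energies; each gives that median and the median of how far the bonds have come at the saddle points: this step's own class, 85 steps: -37.5 kcal/mol, 10%; 111 steps of the kind a Chapman rearrangement: -18.7 kcal/mol, 46%; 294 steps of the kind a loss of carbon monoxide from a furan-2,3-dione to an alpha-oxoketene: +19.0 kcal/mol, 68%.

Eight of ten or more of the steps of this step's class keep within 6 points of its median; allow for as much on a next step of the class.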